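`C[C:4](=[O:7])[C:10](c1ccco1)=[C:1]=[O:8].C[CH:5]=[O:3]>>C[C:4]1=[C:10](c2ccco2)[C:1](=[O:8])[O:3][C@H:5](C)[O:7]1`

`C[C:4](=[O:7])[C:10](C(F)(F)F)=[C:1]=[O:8].C[CH:5]=[O:3]>>C[C:4]1=[C:10](C(F)(F)F)[C:1](=[O:8])[O:3][C@H:5](C)[O:7]1`

The pair shown is made of two reactions of a single class: from left to right as drawn, a [4+2] cycloaddition of an alpha-oxoketene with a carbonyl compound to a 1,3-dioxin-4-one each time.

The single change between the two structures is the group on C10: a 2-furyl ring in the 2-furyl member, a trifluoromethyl group in the trifluoromethyl member. The left-hand side of each reaction holds two molecules: the alpha-oxoketene, in which C4 carries the ketone oxygen O7 and C10, C1 and O8 form the ketene unit, and the carbonyl compound, with C5 double-bonded to O3. The right-hand side holds one molecule, whose ring runs through O7, C5, O3, C1, C10 and C4. In both members two bonds form, O7-C5 and C1-O3, and they join the two molecules. O7-C4 drops to a single bond, C5-O3 drops to a single bond and C10-C1 drops to a single bond, while C4-C10 rises to a double bond. No pair of bonded atoms is parted. On the left-hand side the changed group sits on C10, an atom whose bonds change, directly next to C1, which takes up the new bond to O3. On the right-hand side it sits on C10 as well, now a ring atom between C1 and C4.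

The four reaction energies are computed at B3LYP-D3(BJ)/def2-SVP for the gas phase; which member has the lower, that is the more negative, reaction energy is said only for differences above 1.0 kcal/mol; the structures of reactants and products were optimised once, at B3LYP-D3(BJ)/def2-SVP, and their harmonic frequencies come from that level too; both reaction energies are defined alike: the difference between the separate, relaxed molecules of the two sides, with the left-hand side subtracted; in the free energies the temperature is 298.15 K and each molecule is an ideal gas at 1 atm; a product that is one molecule has less free motion than the two reactants had, and only the free energy counts that loss of entropy.

In electronic energy the 2-furyl member shows a reaction energy of -36.6 kcal/mol, the trifluoromethyl member one of -33.9 kcal/mol; the 2-furyl member's reaction energy is the lower of the two, by 2.7 kcal/mol.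

The reaction energies in free energy are -16.3 kcal/mol (the 2-furyl member) and -14.6 kcal/mol (the trifluoromethyl member); the difference comes to 1.7 kcal/mol, and the lower value belongs to the 2-furyl member.

On paper, the trifluoromethyl member's reaction forwards and the 2-furyl member's backwards add up to an exchange, whose energy is the trifluoromethyl member's reaction energy less the 2-furyl member's.

The 2-furyl member's reaction energy shifts by +20.3 kcal/mol between electronic energy and free energy; the trifluoromethyl member's shifts by +19.3 kcal/mol; that takes the difference from +2.7 kcal/mol to +1.7 kcal/mol: a change of 1.0 kcal/mol.

For this class the count runs over 824 pairs, which draw on 468 reactions: the median sizes are 19.7 kcal/mol for the shift of a reaction energy and 0.4 kcal/mol for the change of a difference; in eight pairs out of ten the change stays at 0.8 kcal/mol or less; for the 551 pairs that can be ranked in electronic energy, the ranking in free energy is the same in 498, reversed in 3 and too close to call in 50; this pair was itself counted.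

In the case of one more pair from this class, take the difference in free energy to be its value in electronic energy: within 0.8 kcal/mol of that value eight times out of ten; in 498 of the 551 ranked pairs the lower member stays the same; single reaction energies are shifted at least twice as much, 19.7 kcal/mol against 0.4 kcal/mol in the median; whether the harmonic treatment is right in itself, these counts do not say.

This pair: a change of 1.0 kcal/mol in the difference, outside the 0.8 kcal/mol that covers eight pairs in ten; in electronic energy as in free energy, the lower reaction energy belongs to the 2-furyl member.

How often such an estimate holds was counted on some computed cases of the class; for further cases it may hold less often.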